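`Fc1cccc([C:1]#[N+:3][O-:9])c1.CC/[CH:5]=[CH:2]/C=O`

Two bonds have to be made, C1-C5 and O9-C2, and no bond of the drawn structures is broken outright. C1 is the carbon of the nitrile oxide group in `Fc1cccc([C:1]#[N+:3][O-:9])c1`, where it carries the fluorophenyl ring and is joined to N3; O9 is the terminal oxygen on N3. C5 and C2 are the two alkene carbons of `CC/[CH:5]=[CH:2]/C=O`: C5 bears the ethyl group, C2 the aldehyde group. As the new bonds close, C1-N3 drops to a double bond and C5-C2 drops to a single bond. The product `CC[C@@H:5]1[C:1](c2cccc(F)c2)=[N:3][O:9][C@H:2]1C=O` contains a ring of five atoms, made up of C1, N3, O9, C2 and C5. At the saddle point the reacting atoms likewise form a ring of five atoms, and the aldehyde carbonyl group lies s-cis to the reacting C5-C2 double bond. The saddle point and the minima on both sides were optimised at B3LYP-D3(BJ)/def2-SVP in the gas phase; every other level enters as a single point on those geometries.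

How high is the barrier of this step, and what does each of the other levels make of it? One convention has to be fixed for that: unless something else is named, an energy here is an electronic energy at B3LYP-D3(BJ)/def2-SVP in the gas phase, and a barrier is counted from the separated molecules. The geometry's own level yields a barrier in electronic energy above the separated molecules at B3LYP-D3(BJ)/def2-SVP in the gas phase that comes to 7.9 kcal/mol. A single point with another basis set returns a barrier in electronic energy above the separated molecules at B3LYP/6-31G(d)//B3LYP-D3(BJ)/def2-SVP in the gas phase that comes to 15.1 kcal/mol. Next in the series stands a barrier in electronic energy above the separated molecules at M06-2X/def2-TZVP//B3LYP-D3(BJ)/def2-SVP in the gas phase that comes to 16.7 kcal/mol. The remaining pair of levels shares one name and differs in basis set: one member has a barrier in electronic energy above the separated molecules at ωB97X-D/def2-SVP//B3LYP-D3(BJ)/def2-SVP in the gas phase that comes to 11.7 kcal/mol, the other a barrier in electronic energy above the separated molecules at ωB97X-D/def2-TZVP//B3LYP-D3(BJ)/def2-SVP in the gas phase that comes to 15.4 kcal/mol.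

What does the ring closure release? For the optimisation level the calculation finds a reaction energy in electronic energy between the separate, relaxed molecules of the two sides at B3LYP-D3(BJ)/def2-SVP in the gas phase that comes to -38.6 kcal/mol. The single points, in the same order, begin with a reaction energy in electronic energy between the separate, relaxed molecules of the two sides at B3LYP/6-31G(d)//B3LYP-D3(BJ)/def2-SVP in the gas phase that comes to -32.7 kcal/mol. Then comes a reaction energy in electronic energy between the separate, relaxed molecules of the two sides at M06-2X/def2-TZVP//B3LYP-D3(BJ)/def2-SVP in the gas phase that comes to -41.5 kcal/mol. The last two entries are a reaction energy in electronic energy between the separate, relaxed molecules of the two sides at ωB97X-D/def2-SVP//B3LYP-D3(BJ)/def2-SVP in the gas phase that comes to -46.2 kcal/mol and a reaction energy in electronic energy between the separate, relaxed molecules of the two sides at ωB97X-D/def2-TZVP//B3LYP-D3(BJ)/def2-SVP in the gas phase that comes to -40.8 kcal/mol.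

How large is each shift of the barrier against the geometry's own level? In electronic energy in the gas phase, the change from B3LYP-D3(BJ)/def2-SVP to B3LYP/6-31G(d)//B3LYP-D3(BJ)/def2-SVP raises the barrier, counted from the separated molecules, by 7.2 kcal/mol. In electronic energy in the gas phase, the change from B3LYP-D3(BJ)/def2-SVP to M06-2X/def2-TZVP//B3LYP-D3(BJ)/def2-SVP raises the barrier, counted from the separated molecules, by 8.8 kcal/mol. In electronic energy in the gas phase, the change from B3LYP-D3(BJ)/def2-SVP to ωB97X-D/def2-SVP//B3LYP-D3(BJ)/def2-SVP raises the barrier, counted from the separated molecules, by 3.8 kcal/mol. In electronic energy in the gas phase, the change from B3LYP-D3(BJ)/def2-SVP to ωB97X-D/def2-TZVP//B3LYP-D3(BJ)/def2-SVP raises the barrier, counted from the separated molecules, by 7.5 kcal/mol.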